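A: What could the forecaster see? Only the drawn reactant `C[O:5]/[CH:9]=[CH:4]\C`, the drawn product `C[O:5][C:4](C)=[CH2:9]`, and the list of bonds that change. It saw no geometry and no energy.

B: Read the structures for me.

A: In the reactant the methoxy oxygen O5 is bonded to C9, and H4 is bonded to C4, which also bears a methyl group. In the product O5 is bonded to C4 and the former H4 to C9. C4-H4 breaks and C9-O5 breaks, while C9-H4 forms and C4-O5 forms. The carbon-carbon double bond is drawn between C4 and C9 on both sides.

B: And the reacting atoms at the transition state?

A: They form a ring of four atoms.

B: How did the forecaster argue toward a barrier?

A: The forecaster pictured both migrating groups bridging the two carbons at once. It reasoned that such an arrangement would remove the pi bond. It thought that the methyl group and the oxygen lone pair could offer only mild help, so it expected a very large barrier.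

B: The lengths?

A: The forecaster expected H4 to sit roughly equidistant from both carbons, so C4-H4 should be stretched but not gone. It reasoned that oxygen bridges at greater distances, so C4-O5 should still be long.

B: The look of the transition state?

A: The forecaster judged the two isomers to be close in energy. It concluded that the transition state should therefore be symmetric in character and central.

B: Then on to the calculation.

Bond orders (Wiberg, IAO basis) and IAO charges are ours, at B3LYP-D3(BJ)/def2-SVP on the geometries of the RGD1 data set. The saddle point and the energies are that set's own: electronic energies at B3LYP-D3/TZVP in the gas phase, each side as the set optimised it. The set assigned the saddle point to this reaction with a trained classifier, and it reports no path followed from it at a DFT level. In the set the step runs the other way round, from the side told here as the product; the barrier at the set's level is counted from the set's own energies of the saddle point and of the side told here as the reactant.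

A: I take the hydrogen side of the four-membered ring to begin with. The optimised saddle point has C4-H4 measuring 2.03 Å at the transition state.

B: Against the blind value?

A: The forecast of 1.35 Å for C4-H4 is 0.68 Å shorter than the calculated value.

B: What is the bond order there, and what of the partner bond to C9?

A: The analysis assigns a bond order of 0.04 for C4-H4, and beside it C9-H4 measuring 1.10 Å with a bond order of 0.90 for C9-H4.

B: Now the oxygen side.

A: In the same structure one finds C4-O5 measuring 1.31 Å.

B: And the verdict for that distance?

A: For the oxygen contact, the forecast of 1.95 Å for C4-O5 is 0.64 Å longer than the calculated value.

B: Which bond orders go with the two bonds to oxygen?

A: The computed values are a bond order of 1.35 for C4-O5 and a bond order of 0.09 for C9-O5, the latter with C9-O5 measuring 2.40 Å.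

B: How do the two forming bonds compare?

A: The bond order of C9-H4 at the transition state, 0.90, is smaller than that of C4-O5, 1.35.

B: How far has each bond come, as a share of its change?

A: On the hydrogen pair: C4-H4 stands at 96% of its change in bond order at the transition state, and C9-H4 stands at 94% of its change in bond order. For the oxygen pair, C9-O5 stands at 103% of its change in bond order, and C4-O5 stands at 130% of its change in bond order.

B: And over all four?

A: The four forming and breaking bonds have made 106% of their change in bond order on average.

B: Where does that place the transition state?

A: The blind forecast that the transition state would be central does not hold: the transition state is late.

B: Now the energies. How do the two sides stand?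

A: The calculation finds a reaction energy that comes to -0.3 kcal/mol.

B: The way back?

A: It has a reverse barrier of 59.4 kcal/mol above the product.

B: And forward?

A: The forward step has a barrier above the reactant that comes to 59.1 kcal/mol.

B: The last comparison, then.

A: On the height, the blind forecast of 70.0 kcal/mol for the barrier lies 10.9 kcal/mol over the calculated value.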